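Student: For `O=c1c2c(cc[n:4]c2n(c([nH]1)=O)C[C@H]1CCCO1)-c1ccco1.[CH2:9]([Br:6])c1ccc(F)cc1>>c1cc(ccc1[CH2:9][n+:4]1ccc(c2c1n(C[C@H]1CCCO1)c([nH]c2=O)=O)-c1ccco1)F.[Br-:6]`, how high is the barrier, and how long are the two changing bonds at the saddle point?

Tutor: The forecaster thought that N4 would use its lone pair to attack C9 from the rear while bromide left. The change drawn is a halide displacement at carbon by the ring nitrogen of a pyridine-type heteroarene.

Look at the drawing with that in mind. C9 is the methylene carbon that bears Br6, and the para position of its benzene ring carries fluorine. N4-C9 forms and C9-Br6 breaks. The two partners are neutral, and the products are a cation with its positive charge on N4 and the bromide anion. The substrate has two carbonyl groups in its fused ring, and a tetrahydrofurfuryl group sits on the nitrogen attached to the same fused carbon as N4.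

The forecaster reasoned that the transition state would have to pay for separating charge, with only the attraction within the pair to help. It reasoned that the benzylic ring should delocalise charge at C9, which should lower the barrier and loosen the transition state. The forecaster judged that the para fluorine should have little net effect. The forecaster expected the nitrogen bearing the tetrahydrofurfuryl group to donate electron density into the ring of N4, while the two carbonyl groups should withdraw some of it back. That substituted nitrogen was also expected to obstruct the benzyl group's approach on one side. The forecaster concluded that these effects should roughly cancel the benzylic help and might leave a slight penalty. C9-Br6 was expected to stretch well beyond its normal length. N4-C9 was expected to be somewhat longer than in a methyl case because of the benzylic looseness and the obstructed approach.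

Now for the numbers. A neural network potential named OrbMol v2 provided structures and energies. The zero is the two partners' complex, with gas-phase free energy (1 atm, 298 K, low modes treated after Grimme), except where stated.

Take the height of the step. The calculation shows a barrier of 41.5 kcal/mol. The blind forecast of 25.0 kcal/mol for the barrier lies 16.5 kcal/mol under the calculated value. The barrier comes from one initial conformer.

Next comes the geometry of the saddle point, and a word on terms: GFN2-xTB supplied both the charges and the Wiberg bond orders. The optimised structure shows N4-C9-Br6 at 157° at the saddle point. It carries an N4-C9 bond order of 0.40 in the transition state beside a C9-Br6 bond order of 0.40.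

Then each bond on its own, with the bond to bromine taken up here. The reactant has a C9-Br6 separation of 1.96 Å at the path's reactant end. The saddle point shows C9-Br6 at 2.66 Å at the transition state. The forecast of 2.55 Å for C9-Br6 is 0.11 Å shorter than the calculated value.

That leaves the new bond. The product has N4-C9 measuring 1.50 Å in the path's last minimum. In the saddle point we find N4-C9 of length 1.93 Å at the saddle. The guess of 2.05 Å for N4-C9 is 0.12 Å longer than the calculated value. The potential approximates ωB97M-V in def2-TZVPD.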